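Good morning, everyone. Take the reaction below and read the groups off it, atom by atom. `CC(=O)[C:3]#[N+:6][O-:8].C[C:9](C(F)(F)F)=[O:2]>>CC(=O)[C:3]1=[N:6][O:8][C@@:9](C)(C(F)(F)F)[O:2]1` Begin with the left-hand partner, `CC(=O)[C:3]#[N+:6][O-:8]`. C3 carries an acetyl group, its neighbour is N6, and the two are joined by a triple bond. N6 holds a positive formal charge and is bonded to O8, which holds a negative one. So you have a chain of three atoms, C3, N6 and O8, with the acetyl group on its carbon end. Now turn to the right-hand partner, `C[C:9](=[O:2])C(F)(F)F`. C9 is a carbonyl carbon, doubly bonded to O2, and it bears a methyl group and a trifluoromethyl group.

As drawn, from left to right, this step is a 1,3-dipolar cycloaddition of a nitrile oxide to a carbonyl group.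

Now compare the two sides. On the right you find a ring of five atoms: going round it, C3, O2, C9, O8 and N6. Two bonds form to close it: C3-O2 forms, and O8-C9 forms. The acetyl group stays on C3, and C9 keeps its methyl and trifluoromethyl groups and is now bonded to the two ring oxygens, O2 and O8. O2-C9 drops to a single bond. C3-N6 is drawn double on the right-hand side, where the left-hand side has it triple.

Keep your eye on these bonds as we walk along the path from the reactant end to the product end. Two conventions, and then we walk. For the energies, unless something else is named, an energy here is an electronic energy at B3LYP-D3(BJ)/def2-SVP in the gas phase, and a barrier is counted from the complex of the two partners. For the bonds, bond orders are Wiberg bond orders in the IAO basis.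

Put your finger on C3 and O2, and on O8 and C9. 3% into the stretch of the path in which the bonds change, the electronic energy at B3LYP-D3(BJ)/def2-SVP in the gas phase stands at 7.7 kcal/mol above the complex of the two partners; C3-O2 is 2.40 Å long (bond order 0.04), O8-C9 is 2.44 Å long (0.08).

Where does the transition state lie? The transition state lies at 44% of the stretch of the path in which the bonds change.

How high is it? The calculation gives a barrier in electronic energy above the complex of the two partners at B3LYP-D3(BJ)/def2-SVP in the gas phase that comes to 16.1 kcal/mol. Right beside it stands a barrier in electronic energy above the complex of the two partners at ωB97M-V/def2-TZVP//B3LYP-D3(BJ)/def2-SVP in the gas phase that comes to 16.5 kcal/mol.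

How far have the two forming bonds come there? The two forming bonds have made 31% of their change in bond order at the transition state, on average: by that measure (under 40% early, over 60% late) it is early; where it lies on the way, in per cent of the stretch, is another measure. The path has a single stage.

Carry on over the saddle point towards the product end. Look again at C3-O2 and O8-C9. 98% into the stretch of the path in which the bonds change, the electronic energy at B3LYP-D3(BJ)/def2-SVP in the gas phase stands at 17.3 kcal/mol below the complex of the two partners; C3-O2 is 1.41 Å long (bond order 0.98), O8-C9 is 1.53 Å long (0.86). Note that the point at 98% of that stretch is not the path's end: its energy stands 5.9 kcal/mol above the minimum at the product end of the path. The step comes out with a reaction energy of -23.2 kcal/mol in electronic energy between the minima at the two ends of the path at B3LYP-D3(BJ)/def2-SVP in the gas phase. This step's reaction energy is better taken from ωB97M-V/def2-TZVP, which on the same geometries gives -32.6 kcal/mol.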